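How high is the barrier for this step, and how long are the two bonds to the moving hydrogen at the saddle point?

Let us begin with the drawn structures: `c1(ccc(cc1)C(C)(C)C)[C@H:5](c1ccc(cc1)OC(=O)C)c1[n+]([O-])cccc1.c1cc2C([N:6](C(c2cc1)=O)[O:7])=O>>CC(C)(c1ccc([C:5](c2[n+](cccc2)[O-])c2ccc(OC(C)=O)cc2)cc1)C.[OH:7][N:6]1C(=O)c2c(C1=O)cccc2`. In the substrate, C5 bears H5 and three rings. One ring carries a tert-butyl group and another carries an acetoxy group. The third is a six-membered ring whose nitrogen has a positive formal charge and bears an oxygen with a negative one. In the phthalimide oxyl, O7 is bonded to N6, and N6 lies between two carbonyl groups. On the product side, C5 has lost H5, and the former H5 is bonded to O7. So C5-H5 breaks and H5-O7 forms. The drawing shows a hydrogen atom transfer to the phthalimide N-oxyl radical.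

Before any number, let us follow someone reasoning from those structures alone. The forecaster saw the drawings, the changing bonds, the method and the questions, and no number. The forecaster reasoned that the radical formed at C5 would be delocalized over all three rings. The forecaster expected the oxide oxygen to feed spin and charge into its ring and so stabilize the radical especially well. The forecaster concluded that C5-H5 would be weak. The forecaster argued that the two carbonyl groups would destabilize the oxyl radical, so that the new oxygen-hydrogen bond should be strong. It expected polar effects to help too, with the electron-poor oxygen radical drawing density from the carbon-hydrogen bond. The three rings should be unable to flatten together at the transition state, and the oxyl should have to approach between them, which should keep the barrier from becoming very small. On the geometry, the forecaster expected H5 to sit almost centrally between C5 and O7, with C5-H5 stretched and H5-O7 longer than its final length.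

Now to the energies. Energies are gas-phase free energy (low modes treated after Grimme, 298 K, 1 atm), measured from the complex of both partners. The geometries and energies were taken from OrbMol v2, which is a neural network potential. The potential was fitted to ωB97M-V/def2-TZVPD. A small network taught on like steps at the potential's target DFT level corrected each electronic energy. For this step the computation finds an 18.0 kcal/mol barrier. The blind forecast of 10.0 kcal/mol for the barrier turned out 8.0 kcal/mol too low. The step also comes with an energy of reaction of -2.9 kcal/mol between the two end minima, with the products still together as one complex. The start is one located arrangement of the partners, in one conformer, which need not be the lowest.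

Next, the geometry. The nitrogen-oxygen bond of the oxyl appears as N6-O7 at 1.25 Å at the reactant end, N6-O7 at 1.31 Å in the transition state and N6-O7 at 1.36 Å at the product end of the path. On the oxygen side of H5, the optimised structure has H5-O7 at 1.24 Å at the saddle point. The guess of 1.28 Å for H5-O7 proved 0.04 Å too long. For comparison, the same bond appears as H5-O7 at 1.01 Å at the product end. On the carbon side of H5 there is C5-H5 at 1.09 Å at the reactant end, against C5-H5 at 1.33 Å at the saddle. The forecast of 1.27 Å for C5-H5 turned out 0.06 Å too short. The drawing leaves out a hydrogen bond from the former H5 to an oxygen (three bonds from C5), present at the end. The thermal terms were taken from the potential without the correction.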